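Start with what is drawn. The reactant `C=[C:3]=[N:6][CH:9]1[O:5][C:2]1(N)[CH3:1]` is an epoxide, a ring of three atoms made up of C9, O5 and C2. C2 carries an amino group and the methyl carbon C1. C9 carries one hydrogen and the nitrogen N6, and N6 is doubly bonded to C3, which in turn is doubly bonded to a terminal methylene carbon. The epoxide thus has a cumulated chain of carbon, carbon and nitrogen hanging from one of its carbons, and a methyl and an amino group on the other.

The product `C=[C:3](/[N:6]=[CH:9]\[C:2](N)=[O:5])[CH3:1]` has no ring. O5 is now the oxygen of a primary amide at C2, C9 is doubly bonded to N6, and the methyl carbon C1 sits on C3. Reading the two drawings against each other gives the list of changes. C9-O5 breaks, which opens the epoxide. C1-C2 breaks, and C1-C3 forms, so the methyl group moves from the ring carbon to the middle carbon of the chain. C2-O5 rises to a double bond, C9-N6 rises to a double bond, and C3-N6 drops to a single bond. The reacting atoms C1, C2, C9, N6 and C3, with O5, form a ring of six atoms at the transition state.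

Three questions are open. Does the epoxide open in the same motion that carries the methyl group across, or does one of these run ahead? Where on the path does the top of the hill lie? And how high is it?

Two conventions are needed for what comes next: barriers are counted from the minimum at the reactant end of the path; unless something else is named they are given in electronic energy, in the gas phase, at B3LYP-D3(BJ)/def2-SVP, and by bond order is meant the Wiberg bond order in the IAO basis, by charge the IAO charge.

The place to look near the start is the ring oxygen and the methyl group side by side. In the calculation, at 25% of the stretch of the path in which the bonds change the electronic energy at B3LYP-D3(BJ)/def2-SVP in the gas phase is 31.7 kcal/mol above the minimum at the reactant end of the path, with C1-C3 at 2.67 Å (bond order 0.02), C1-C2 at 1.55 Å (0.96), C9-O5 at 1.92 Å (0.55).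

On the sequence of ring opening and methyl arrival, along the path C1-C3 lags behind C9-O5. For the departure of the methyl group from its old carbon, along the path C1-C2 lags behind C9-O5.

Where is the top? As computed, the transition state comes at 61% of the stretch of the path in which the bonds change. The climb to it comes out as a barrier in electronic energy above the minimum at the reactant end of the path at B3LYP-D3(BJ)/def2-SVP in the gas phase that comes to 59.3 kcal/mol. A single-point energy on the same geometries yields a barrier in electronic energy above the minimum at the reactant end of the path at ωB97M-V/def2-TZVP//B3LYP-D3(BJ)/def2-SVP in the gas phase that comes to 68.2 kcal/mol.

What remains is the far end of the path, where the thing to check is how the methyl carbon stands toward its new and its old partner, and how far O5 has moved from C9. There, at 98% of the stretch of the path in which the bonds change the electronic energy at B3LYP-D3(BJ)/def2-SVP in the gas phase is 4.3 kcal/mol above the minimum at the reactant end of the path, with C1-C3 at 1.82 Å (bond order 0.90), C1-C2 at 2.40 Å (0.04), C9-O5 at 2.30 Å (0.08).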